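`FC(F)(F)[C:6]1=[C:4](c2ccc(Br)cc2)[C@H:8]2CC[C@@H:9]1[C:5]2=[O:7]`

Start with the carbonyl carbon, C5. It carries O7 and is bonded to two ring carbons, C8 and C9, each of which bears one hydrogen. Next to them stand C4 and C6, joined by a double bond. C4 carries a phenyl ring with a bromine atom in the para position, and C6 carries the trifluoromethyl group. Two methylene groups link C8 and C9 on the remaining side, which gives a six-membered ring with C5 spanning it.

Write the step out: `FC(F)(F)[C:6]1=[C:4](c2ccc(Br)cc2)[C@H:8]2CC[C@@H:9]1[C:5]2=[O:7]>>[O+:7]#[C-:5].FC(F)(F)[C:6]1=[CH:9]CC[CH:8]=[C:4]1c1ccc(Br)cc1`.

What has to change? Compare the two sides. C8-C5 breaks and C9-C5 breaks, so C5 leaves with O7 as carbon monoxide. C8-C4 rises to a double bond, C6-C9 rises to a double bond, C5-O7 rises to a triple bond, and C4-C6 drops to a single bond.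

The step drawn here, read from left to right, is a cheletropic loss of carbon monoxide from a cyclic ketone to a diene.

Where do the structures behind the energies come from? The saddle point and the minima on both sides were optimised at B3LYP-D3(BJ)/def2-SVP, and every other level you meet today is a single point on those geometries. So two questions are open. How high is this saddle point? And how far does the number differ from level to level?

Energies are given in electronic energy at B3LYP-D3(BJ)/def2-SVP in the gas phase, unless something else is named, and a barrier is counted from the reactant at its lowest located minimum. For this step, the calculation gives a barrier of 35.4 kcal/mol in electronic energy above the reactant at its lowest located minimum at B3LYP-D3(BJ)/def2-SVP in the gas phase. Beside it stands a reaction energy in electronic energy between the separate, relaxed molecules of the two sides at B3LYP-D3(BJ)/def2-SVP in the gas phase that comes to 12.6 kcal/mol.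

Now change one part of the level's name at a time. Keep the basis set, and you have a barrier of 36.4 kcal/mol in electronic energy above the reactant at its lowest located minimum at B3LYP/def2-SVP//B3LYP-D3(BJ)/def2-SVP in the gas phase. With the same structures you also get a reaction energy in electronic energy between the separate, relaxed molecules of the two sides at B3LYP/def2-SVP//B3LYP-D3(BJ)/def2-SVP in the gas phase that comes to 8.4 kcal/mol.

What happens when the basis set changes? On the same geometries you get a barrier of 32.6 kcal/mol in electronic energy above the reactant at its lowest located minimum at B3LYP-D3(BJ)/def2-TZVP//B3LYP-D3(BJ)/def2-SVP in the gas phase. For the two sides of the step, you read a reaction energy in electronic energy between the separate, relaxed molecules of the two sides at B3LYP-D3(BJ)/def2-TZVP//B3LYP-D3(BJ)/def2-SVP in the gas phase that comes to 6.4 kcal/mol. Going from B3LYP-D3(BJ)/def2-SVP to B3LYP-D3(BJ)/def2-TZVP//B3LYP-D3(BJ)/def2-SVP, in electronic energy in the gas phase, lowers the barrier, counted from the reactant at its lowest located minimum, by 2.8 kcal/mol.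

Next, return to the basis set you began with and change the other part of the name: you find a barrier of 42.0 kcal/mol in electronic energy above the reactant at its lowest located minimum at PBE0-D3(BJ)/def2-SVP//B3LYP-D3(BJ)/def2-SVP in the gas phase. The two sides are separated by a reaction energy in electronic energy between the separate, relaxed molecules of the two sides at PBE0-D3(BJ)/def2-SVP//B3LYP-D3(BJ)/def2-SVP in the gas phase that comes to 23.1 kcal/mol. Going from B3LYP-D3(BJ)/def2-SVP to PBE0-D3(BJ)/def2-SVP//B3LYP-D3(BJ)/def2-SVP, in electronic energy in the gas phase, raises the barrier, counted from the reactant at its lowest located minimum, by 6.6 kcal/mol.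

One level remains, and it gives a barrier of 39.6 kcal/mol in electronic energy above the reactant at its lowest located minimum at PBE0-D3(BJ)/def2-TZVP//B3LYP-D3(BJ)/def2-SVP in the gas phase. For the two sides you have a reaction energy in electronic energy between the separate, relaxed molecules of the two sides at PBE0-D3(BJ)/def2-TZVP//B3LYP-D3(BJ)/def2-SVP in the gas phase that comes to 18.2 kcal/mol. Going from B3LYP-D3(BJ)/def2-SVP to PBE0-D3(BJ)/def2-TZVP//B3LYP-D3(BJ)/def2-SVP, in electronic energy in the gas phase, raises the barrier, counted from the reactant at its lowest located minimum, by 4.2 kcal/mol.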